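Which bonds have to be made and broken, and between which labelled atoms, to get from one side to the other of `c1cncc([C:4]([CH:8]=[CH2:7])=[N+:5]=[N-:6])c1>>c1cncc([C:4]2=[CH:8][CH2:7][N:6]=[N:5]2)c1`?

The step drawn here, read from left to right, is a 1,5-electrocyclisation of a vinyldiazo compound to a 3H-pyrazole.

One bond is new on the product side: C7-N6, which joins the methylene end of the vinyl group to the outer nitrogen of the diazo group. No link between two atoms is gone on the product side; the other changes are changes of drawn bond order. On the left stands a molecule whose reacting part is an open chain. C4 has three neighbours: N5, C8 of the vinyl group, and a pyridine ring, attached through the ring carbon one atom removed from the ring nitrogen. C4 is doubly bonded to N5, and N5 is doubly bonded to N6, with a formal plus charge on N5 and a formal minus charge on N6. C8 carries one hydrogen and C7 carries two. On the right stands a five-membered ring of C4, C8, C7, N6 and N5, with no formal charges. C7-C8 drops to a single bond. C8-C4 rises to a double bond. The bond from C4 to its ring nitrogen is drawn single, and the two ring nitrogens are joined by a double bond.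

Reaction energies are differences between the reactant and the product, each at its lowest located minimum; the comparison is of electronic energies in the gas phase; both levels are run on one set of geometries, from B3LYP-D3(BJ)/def2-SVP. The reaction energy of this step is -12.3 kcal/mol at M06-2X/def2-TZVP, -15.9 kcal/mol at ωB97M-V/def2-TZVP; the shift is -3.6 kcal/mol. In this class, with 97 steps counted, the same change of level shifts the reaction energy by -3.8 kcal/mol in the median, by -4.5 kcal/mol to -3.5 kcal/mol in eight of ten; among those counted, this step lies inside that span. Given a further step of the class, the reaction energy at ωB97M-V/def2-TZVP is estimated as the one at M06-2X/def2-TZVP less 3.8 kcal/mol, usually to within 0.7 kcal/mol, as far as that span reaches from the median; it is the shift's spread that the margin measures: how near either level comes to the true value is another matter. On this step: -12.3 kcal/mol less 3.8 kcal/mol gives -16.1 kcal/mol; the calculation at ωB97M-V/def2-TZVP has -15.9 kcal/mol, a gap of 0.2 kcal/mol, inside the margin.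

How often such an estimate holds was counted on some computed cases of the class; for further cases it may hold less often.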